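`CC(=O)[N-:6][N+:1](C)=[CH2:9].N#CC[C:8]#[CH:3]>>CC(=O)[N:6]1[N:1](C)[CH2:9][C:8](CC#N)=[CH:3]1`

`CC(=O)[N-:6][N+:1](C)=[CH2:9].Fc1cccc([C:8]#[CH:3])c1>>CC(=O)[N:6]1[N:1](C)[CH2:9][C:8](c2cccc(F)c2)=[CH:3]1`

The pair shown is made of two reactions of a single class: each time, from left to right as drawn, a 1,3-dipolar cycloaddition of an azomethine imine to an alkyne.

One thing differs between the two drawings: the group on C8, a cyanomethyl group in the cyanomethyl member and a 3-fluorophenyl group in the 3-fluorophenyl member. The left-hand side of each member has two separate molecules. One is the same azomethine imine in both: N1 carries a methyl group, a positive formal charge and a double bond to the methylene carbon C9, and its neighbour N6 carries an acetyl group and a negative formal charge. The other is a terminal alkyne, with C3 as the end bearing hydrogen and C8 as the inner carbon. The right-hand side of each member is one neutral molecule with a five-membered ring. That ring runs N6, N1, C9, C8, C3 and back to N6. Two bonds form, the same in both members: C9-C8 and N6-C3. No bond is gone outright. C9-N1 drops to a single bond, C8-C3 drops to a double bond, and the formal charges on N1 and N6 are gone. The changed group sits directly on C8, an atom whose bonds change, on both sides: on an alkyne carbon at left, on a ring carbon of the C8-C3 double bond at right. In the cyanomethyl member a methylene carbon joins C8 and carries the cyano group, one atom away from C8. In the 3-fluorophenyl member a benzene ring joins C8 through one ring carbon, and the fluorine stands meta to that carbon.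

Lower means further towards the negative; at 1.0 kcal/mol or less apart, two reaction energies are too close to call; right-hand side less left-hand side, taken between the separate, relaxed molecules of the two sides: that is either member's reaction energy; the same structures, those optimised in the gas phase, are used in both media; neither the kind of energy nor the level changes: each number is an electronic reaction energy at B3LYP-D3(BJ)/def2-SVP. The cyanomethyl member has a reaction energy of -67.9 kcal/mol in the gas phase, the 3-fluorophenyl member one of -66.5 kcal/mol, so that the cyanomethyl member lies 1.4 kcal/mol lower. In a conductor-like polarizable continuum model of toluene, -65.5 kcal/mol is computed as the reaction energy of the cyanomethyl member, -64.5 kcal/mol as that of the 3-fluorophenyl member; neither is named as the lower, since 1.0 kcal/mol is too close to call. The difference, the 3-fluorophenyl member's reaction energy less the cyanomethyl member's, is itself a reaction energy: that of a formal exchange, the 3-fluorophenyl member's reaction run forwards and the cyanomethyl member's run backwards. Putting the conductor-like model of toluene in place of the gas phase shifts the cyanomethyl member's reaction energy by +2.4 kcal/mol and the 3-fluorophenyl member's by +2.0 kcal/mol; the difference between the two changes by 0.4 kcal/mol, from +1.4 kcal/mol to +1.0 kcal/mol. For this class the count runs over 263 pairs, which draw on 257 reactions: the median shift of a reaction energy is 3.1 kcal/mol in size, the median change of a difference 0.3 kcal/mol; eight in ten differences change by 0.7 kcal/mol or less; ranking is possible in the gas phase for 197 pairs: in the conductor-like model of toluene the ranking comes out the same in 191, opposite in none, too close to call in 6; the pairs counted for the class include this pair. For a pair of the class that was not counted, take the difference as it stands in the gas phase and use that value in the conductor-like model of toluene: eight pairs out of ten stay within 0.7 kcal/mol; in 191 of the 197 ranked pairs the lower member stays the same; single reaction energies are shifted at least twice as much, 3.1 kcal/mol against 0.3 kcal/mol in the median; agreement between the two settings is counted; the accuracy of the continuum model is a separate matter. Held against that rule, this pair's difference changes by 0.4 kcal/mol, within the rule's 0.7 kcal/mol; the cyanomethyl member lies lower in the gas phase, while in the conductor-like model of toluene no lower member can be named.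

How often such an estimate holds was counted on some computed cases of the class; for further cases it may hold less often.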